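I start with the drawing: `N1C(=O)n2cn[c:3](c2C[C@@H]1C(OC)=O)[Cl:2].[c:7]1([O-:8])ccccc1>>c1ccc[c:7](c1)[O:8][c:3]1c2n(cn1)C(=O)N[C@H](C2)C(=O)OC.[Cl-:2]`. The substrate holds a five-membered ring with two nitrogens, fused to a six-membered ring. The ester group sits on the six-membered ring. C3 lies in the five-membered ring and carries Cl2. Its ring neighbours are a nitrogen and a carbon. In the phenoxide, O8 sits on C7 of the benzene ring and bears the negative charge. I read off the bond changes next. C3-O8 forms. C3-Cl2 breaks. In the product, O8 joins C3 to the benzene ring, and Cl2 stands alone as chloride.

The step is an attack of an anion on a halogen-bearing aromatic carbon.

What does the saddle point cost? Which kind of energy do I quote? Which zero do I take? I fix the convention now: counting starts at the separated molecules, with gas-phase electronic energy, save where noted. A neural network potential named OrbMol v2 gave both geometries and energies. The calculation places the saddle point at a 12.7 kcal/mol barrier in electronic energy above the separate molecules. One starting conformer stands behind the barrier.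

I move on to the kind of energy. The treatment of low modes after Grimme gives each vibration an entropy between that of a harmonic oscillator and that of a free rotor, nearer the rotor the softer the vibration, while zero-point energy and enthalpy stay harmonic. The barrier measured from the isolated molecules climbs by 13.6 kcal/mol once free energy (1 atm, 298 K, Grimme's treatment of low modes) takes the place of electronic energy. For this saddle point I now have a 26.3 kcal/mol barrier in free energy above the separate molecules.

Now the zero. Two partners can be counted apart, or as the pair they form. I take the pair. Counting from the complex of both partners instead of the separate molecules adds 25.4 kcal/mol to the electronic barrier. I write down a 38.1 kcal/mol barrier in electronic energy above the two partners' complex. In free energy, I write down a 38.1 kcal/mol barrier in free energy above the complex of both partners.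

Where does the step lead? It has a -24.1 kcal/mol reaction energy in electronic energy between the minima at either end, with the products together as one complex (a count from the complex of the reactants, not from the separated molecules). The potential aims to copy ωB97M-V with def2-TZVPD. The energy of the saddle point was lowered by three tenths of a kcal/mol, a shift fitted to DFT on similar steps.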